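Look at the two molecules as drawn before you think about any energy. The first partner is `C[C:2]#[N+:4][O-:6]`: a methyl group sits on C2, then come N4 with its positive formal charge and O6 with its negative one. The second partner is `O=C1C=CC(=O)[CH:1]=[C:5]1Br`, a six-membered ring with two carbonyl groups. Bromine sits on C5, a hydrogen on C1, and each of these two carbons has a carbonyl carbon as its neighbour. What must happen to reach `C[C:2]1=[N:4][O:6][C@:5]2(Br)C(=O)C=CC(=O)[C@H:1]12`? The C2-C1 bond forms, the O6-C5 bond forms, C2-N4 drops to a double bond, and C1-C5 drops to a single bond.

How high would you put the climb from the drawings alone? The forecaster reasoned that the two carbonyl groups beside the alkene should pull its empty orbital down, so that donation from the dipole should keep the climb small for this kind of addition. It thought that the bromine on C5 would push the climb up somewhat. For the reaction energy, the forecaster argued that trading pi bonds for two sigma bonds should release much energy, and it expected the lost conjugation of the ring to take something back.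

Now you need a convention: unless something else is named, an energy here is an electronic energy at ωB97M-V/def2-TZVP on geometries from B3LYP-D3(BJ)/def2-SVP in the gas phase, and a barrier is counted from the separated molecules. For this saddle point, a ring of five reacting atoms, the calculation finds an 8.4 kcal/mol barrier in electronic energy above the separated molecules at ωB97M-V/def2-TZVP//B3LYP-D3(BJ)/def2-SVP in the gas phase. On the climb: the blind forecast of 12.0 kcal/mol for the barrier in electronic energy above the separated molecules at ωB97M-V/def2-TZVP//B3LYP-D3(BJ)/def2-SVP in the gas phase lies 3.6 kcal/mol over the calculated value. Across the whole step you get a reaction energy of -43.6 kcal/mol in electronic energy between the separate, relaxed molecules of the two sides at ωB97M-V/def2-TZVP//B3LYP-D3(BJ)/def2-SVP in the gas phase. The blind forecast of -40.0 kcal/mol for the reaction energy in electronic energy between the separate, relaxed molecules of the two sides at ωB97M-V/def2-TZVP//B3LYP-D3(BJ)/def2-SVP in the gas phase lies 3.6 kcal/mol over the calculated value.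

From where else can you count? The two partners form a complex, and from that starting point the same saddle point shows a 16.5 kcal/mol barrier in electronic energy above the complex of the two partners at ωB97M-V/def2-TZVP//B3LYP-D3(BJ)/def2-SVP in the gas phase. At the level of the geometries themselves, counted from the complex of the two partners the barrier in electronic energy at B3LYP-D3(BJ)/def2-SVP in the gas phase is 10.7 kcal/mol higher than counted from the separated molecules. The depth of the complex is no sharp number here: in a double-zeta basis close partners borrow each other's basis functions, and that lowers both the complex and the transition state by a few kcal/mol against the separated molecules.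

And what do other levels make of the same geometries? Set side by side, the barrier in electronic energy above the separated molecules in the gas phase, always with the saddle point and the minima on both sides as optimised at B3LYP-D3(BJ)/def2-SVP, comes to 3.5 kcal/mol at B3LYP-D3(BJ)/def2-SVP, 11.2 kcal/mol at B3LYP/6-31G(d), 7.6 kcal/mol at M06-2X/6-31G(d), 3.0 kcal/mol at PBE0-D3(BJ)/def2-SVP and 8.4 kcal/mol at ωB97M-V/def2-TZVP. Against the geometry's own level you can take the shifts one at a time. In electronic energy in the gas phase, the change from B3LYP-D3(BJ)/def2-SVP to B3LYP/6-31G(d)//B3LYP-D3(BJ)/def2-SVP raises the barrier, counted from the separated molecules, by 7.7 kcal/mol. In electronic energy in the gas phase, the change from B3LYP-D3(BJ)/def2-SVP to M06-2X/6-31G(d)//B3LYP-D3(BJ)/def2-SVP raises the barrier, counted from the separated molecules, by 4.1 kcal/mol. In electronic energy in the gas phase, the change from B3LYP-D3(BJ)/def2-SVP to PBE0-D3(BJ)/def2-SVP//B3LYP-D3(BJ)/def2-SVP moves the barrier, counted from the separated molecules, by 0.6 kcal/mol, which counts as about the same.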